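`C=CC[N:9]=[N+:3]=[N-:7].FC(F)(F)OC[C:8]#[CH:1]>>C=CC[n:9]1[n:3][n:7][cH:1][c:8]1COC(F)(F)F`

`C=CC[N:9]=[N+:3]=[N-:7].FC[C:8]#[CH:1]>>C=CC[n:9]1[n:3][n:7][cH:1][c:8]1CF`

The pair shown is made of two reactions of a single class: each time, from left to right as drawn, a 1,3-dipolar cycloaddition of an azide to an alkyne.

One group separates the two reactions: the trifluoromethoxy member has a trifluoromethoxy group on its alkyne, and the fluoro member has a fluorine atom in that spot. On the left-hand side of each reaction stand two separate molecules. One is allyl azide, with its open chain of N9, N3 and N7, and N9 attached to the allyl group. The other is a terminal alkyne, with C8 triply bonded to C1. On the right-hand side stands one molecule, a triazole whose ring of five atoms runs N9, N3, N7, C1, C8 and back to N9. The right-hand side has two bonds that the left-hand side lacks: N9-C8 forms, and N7-C1 forms. Gone are the open azide chain and the triple bond between C8 and C1; these two carbons are now neighbouring ring atoms. The changed group hangs on a methylene carbon attached to C8, on both sides of the reaction. That puts it one carbon away from C8, an atom whose bonds change. On the right-hand side, this methylene carbon stands on the ring carbon bonded to N9, the nitrogen bearing the allyl group.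

Right-hand side less left-hand side, taken between the separate, relaxed molecules of the two sides: that is either member's reaction energy; the structures of reactants and products were optimised once, at B3LYP-D3(BJ)/def2-SVP, and both levels use them; the reaction energies compared are electronic ones, for the gas phase; two reaction energies within 1.0 kcal/mol of each other are too close to call; otherwise the more negative one is named as the lower.

The reaction energies at B3LYP-D3(BJ)/def2-SVP are -79.4 kcal/mol (the trifluoromethoxy member) and -78.8 kcal/mol (the fluoro member): a difference of 0.6 kcal/mol, too close to call.

At ωB97M-V/def2-TZVP the reaction energy of the trifluoromethoxy member is -78.4 kcal/mol and that of the fluoro member -77.3 kcal/mol: the trifluoromethoxy member is lower in reaction energy by 1.1 kcal/mol.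

The difference, the fluoro member's reaction energy less the trifluoromethoxy member's, is what a formal exchange would cost or give: the fluoro member's reaction forwards together with the trifluoromethoxy member's backwards.

The trifluoromethoxy member's reaction energy shifts by +1.0 kcal/mol between B3LYP-D3(BJ)/def2-SVP and ωB97M-V/def2-TZVP; the fluoro member's shifts by +1.5 kcal/mol; the difference reads +0.6 kcal/mol at B3LYP-D3(BJ)/def2-SVP and +1.1 kcal/mol at ωB97M-V/def2-TZVP and so changes by 0.5 kcal/mol.

The count for this class covers 420 pairs built from 327 reactions: signs aside, the median is 0.6 kcal/mol for a reaction energy's shift and 0.4 kcal/mol for a difference's change, and 0.8 kcal/mol bounds the change in eight pairs out of ten; for the 264 pairs that can be ranked at B3LYP-D3(BJ)/def2-SVP, the ranking at ωB97M-V/def2-TZVP is the same in 237, reversed in none and too close to call in 27; this pair is one of the pairs counted for the class.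

If a further pair from the class is to be judged, the difference at B3LYP-D3(BJ)/def2-SVP serves as the estimate at ωB97M-V/def2-TZVP, to within 0.8 kcal/mol eight times out of ten; of the 264 ranked pairs the ranking survives in 237; a difference changes by 0.4 kcal/mol in the median, a reaction energy on its own shifts by 0.6 kcal/mol: more, though not twice as much; the counts compare one setting with the other and give no verdict on either level.

This pair: a change of 0.5 kcal/mol in the difference, within the 0.8 kcal/mol that covers eight pairs in ten; and a ranking is possible at ωB97M-V/def2-TZVP (the trifluoromethoxy member lower) but not at B3LYP-D3(BJ)/def2-SVP.

How often such an estimate holds was counted on some computed cases of the class; for further cases it may hold less often.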